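I start with the drawing: `C[Si](C)(C)[CH2:3][c:9]1[n:5][o:8][c:1](=O)[o:6]1`. The core is a five-membered ring. Going round it I read C9, N5, O8, C1, O6, and back to C9. C1 carries a carbonyl oxygen. C9 carries the side chain through the methylene C3. The partner is `CC[CH2:3][c:9]1[n:5][o:8][c:1](=O)[o:6]1`. Here C3 is a methylene too. The one change is the group on C3: trimethylsilyl in the first structure, ethyl in the second. That group is attached to C3, and C3 is a reacting atom.

Now the step as drawn: `C[Si](C)(C)[CH2:3][c:9]1[n:5][o:8][c:1](=O)[o:6]1>>C[Si](C)(C)[CH2:3][N:5]=[C:9]=[O:6].O=[C:1]=[O:8]`. C3-N5 forms. C3-C9 breaks. N5-O8 breaks. C1-O6 breaks. I read this as C3 moving from C9 to N5, and C1 and O8 leaving as carbon dioxide.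

The forecaster pictured a shift in which C3 would behave as an internal nucleophile. It reasoned that silicon would polarize its bond toward C3 and make that bond a good donor. The forecaster expected that bond to push electrons into the electron-deficient centre developing at the nitrogen. The forecaster thought the ethyl carbon of the propyl member would donate much less. It concluded that the (trimethylsilyl)methyl member would have the lower barrier. It guessed a definite gap between the two barriers, with silicon one atom removed from the bond that breaks.

Energies are given in electronic energy at ωB97M-V/def2-TZVP//B3LYP-D3(BJ)/def2-SVP in the gas phase, unless something else is named, and a barrier is counted from the reactant at its lowest located minimum. On the direction of the effect, the blind forecast that the (trimethylsilyl)methyl member would have the lower barrier holds: the barrier in electronic energy above the reactant at its lowest located minimum at ωB97M-V/def2-TZVP//B3LYP-D3(BJ)/def2-SVP in the gas phase for the (trimethylsilyl)methyl member, 41.8 kcal/mol, is lower than that for the propyl member, 43.2 kcal/mol. I commit to the difference: the barrier in electronic energy above the reactant at its lowest located minimum at ωB97M-V/def2-TZVP//B3LYP-D3(BJ)/def2-SVP in the gas phase of the (trimethylsilyl)methyl member lies 1.4 kcal/mol below that of the propyl member. The blind forecast of 2.0 kcal/mol for the gap by which the (trimethylsilyl)methyl member would lie below the other, both barriers taken in electronic energy above the reactant at its lowest located minimum at ωB97M-V/def2-TZVP//B3LYP-D3(BJ)/def2-SVP in the gas phase, came out 0.6 kcal/mol too large, which counts as a hit.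

Now the transition state of each member. The bond orders are of Wiberg's kind, in the IAO basis, at B3LYP-D3(BJ)/def2-SVP. The change sits on C3. The bonds I ask about are C3-N5 and C3-C9. At the transition state of the (trimethylsilyl)methyl member, C3-C9 and C3-N5 are about equally far along.

Then I turn to N5-O8, in the ring. At the transition state of the (trimethylsilyl)methyl member, C3-N5 is less advanced than N5-O8, and N5-O8 is further along than C3-C9 at the transition state of the (trimethylsilyl)methyl member. At the transition state of the propyl member, N5-O8 is further along than C3-N5, and N5-O8 is further along than C3-C9 at the transition state of the propyl member.

The remaining ring bond is C1-O6. At the transition state of the (trimethylsilyl)methyl member, C3-N5 is less advanced than C1-O6, and at the transition state of the (trimethylsilyl)methyl member, C3-C9 is less advanced than C1-O6. At the transition state of the propyl member, C3-N5 is less advanced than C1-O6, and at the transition state of the propyl member, C1-O6 is further along than C3-C9.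

I set the two members side by side: the two members are about the same in the mean share of their change in bond order that the four forming and breaking bonds have made, the share of its change in bond order that C3-N5 has made, the share of its change in bond order that C3-C9 has made, the share of its change in bond order that N5-O8 has made, the share of its change in bond order that C1-O6 has made and the synchronicity, all at the transition state. As for the position on the path, the transition state is central in both members.

I go on to where the step ends, with both products apart. The reaction energy in electronic energy between the separate, relaxed molecules of the two sides at ωB97M-V/def2-TZVP//B3LYP-D3(BJ)/def2-SVP in the gas phase for the propyl member, -35.6 kcal/mol, is lower than that for the (trimethylsilyl)methyl member, -30.7 kcal/mol.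

One more look at the two barriers. The barrier in electronic energy above the reactant at its lowest located minimum at B3LYP-D3(BJ)/def2-SVP in the gas phase for the propyl member, 39.2 kcal/mol, is higher than that for the (trimethylsilyl)methyl member, 38.1 kcal/mol.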